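Let us start with what is drawn on the board. One partner is `Fc1ccc([C:9]#[N+:6][O-:8])cc1`: a linear carbon-nitrogen-oxygen unit in which C9 carries the fluorophenyl ring, N6 carries the formal positive charge and O8 the formal negative one. The other partner is `C[C:2](Cl)=[CH2:5]`: a double bond between C2 and C5, where C2 holds both a methyl group and a chlorine atom, and C5 is a plain methylene end with two hydrogens.

We have two ends on each partner, and that gives a fork. In the substituted carbon at oxygen path, C9-C5 forms and O8-C2 forms, giving `C[C@:2]1(Cl)[O:8][N:6]=[C:9](c2ccc(F)cc2)[CH2:5]1`. In the substituted carbon at carbon path, C9-C2 forms and O8-C5 forms, giving `C[C@@:2]1(Cl)[C:9](c2ccc(F)cc2)=[N:6][O:8][CH2:5]1`. In both products the ring as drawn has five atoms, and the triple bond C9-N6 drops to a double bond while the alkene bond drops to a single bond. The only thing that differs is which alkene carbon meets which end of the three-atom unit.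

Before any number, we retell what a forecaster said who saw the structures alone. The forecaster reasoned that C9, with its aryl group, would seek the unencumbered methylene carbon C5. It reasoned that oxygen is a small atom and should tolerate the carbon with two substituents. The forecaster argued that the methyl group and the chlorine would put the large coefficient of the occupied alkene orbital on C5, and it thought that this coefficient would pair with a large one on C9. It thought as well that chlorine could steady some positive character building at C2 as oxygen approaches. The forecaster expected that the substituted carbon at oxygen path would have a clearly lower barrier.

A convention for the board: energies are given in electronic energy at ωB97M-V/def2-TZVP//B3LYP-D3(BJ)/def2-SVP in the gas phase, unless something else is named, and a barrier is counted from the separated molecules. On the question of which way round: the blind forecast that the substituted carbon at oxygen path would have the lower barrier holds: the barrier in electronic energy above the separated molecules at ωB97M-V/def2-TZVP//B3LYP-D3(BJ)/def2-SVP in the gas phase on the substituted carbon at oxygen path, 15.0 kcal/mol, is lower than that on the substituted carbon at carbon path, 17.8 kcal/mol. The blind forecast of 4.0 kcal/mol for the gap by which the substituted carbon at oxygen path would lie below the other, both barriers taken in electronic energy above the separated molecules at ωB97M-V/def2-TZVP//B3LYP-D3(BJ)/def2-SVP in the gas phase, came out 1.2 kcal/mol too large, which counts as a hit.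

Now we walk each path up to its saddle point, where the reacting atoms form a ring of five atoms. With oxygen going to C2, the optimised structure has lengths of 2.19 Å for C9-C5 and 2.41 Å for O8-C2 at the transition state of the substituted carbon at oxygen path. With carbon going to C2, we find lengths of 2.22 Å for C9-C2 and 2.19 Å for O8-C5 at the transition state of the substituted carbon at carbon path. To speak of how far the bonds have come we need one more convention: the bond orders are of Wiberg's kind, in the IAO basis, at B3LYP-D3(BJ)/def2-SVP. For the first path, on average the two forming bonds stand at 25% of their change in bond order at the transition state of the substituted carbon at oxygen path. For the second, on average the two forming bonds stand at 30% of their change in bond order at the transition state of the substituted carbon at carbon path. As to the place of the saddle points along the way, the transition state is early in both paths.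

How evenly do the two new bonds develop in each ring? Here the synchronicity at the transition state of the substituted carbon at carbon path, 0.97, is larger than that at the transition state of the substituted carbon at oxygen path, 0.75.

What about the far side of the hill? In the calculation, the reaction energy in electronic energy between the separate, relaxed molecules of the two sides at ωB97M-V/def2-TZVP//B3LYP-D3(BJ)/def2-SVP in the gas phase on the substituted carbon at carbon path, -46.6 kcal/mol, is higher than that on the substituted carbon at oxygen path, -53.8 kcal/mol.

We can also ask what the geometry's own method says about the two climbs: the barrier in electronic energy above the separated molecules at B3LYP-D3(BJ)/def2-SVP in the gas phase on the substituted carbon at oxygen path, 10.0 kcal/mol, is lower than that on the substituted carbon at carbon path, 12.5 kcal/mol.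

That brings us to the bottom line on the board. From the common zero, the barrier in electronic energy above the separated molecules at ωB97M-V/def2-TZVP//B3LYP-D3(BJ)/def2-SVP in the gas phase of the substituted carbon at oxygen path lies 2.8 kcal/mol below that of the substituted carbon at carbon path. In the computed comparison, the substituted carbon at oxygen path is favoured over the substituted carbon at carbon path, of the paths computed.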